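At the reactant end of the path stands one molecule, `C[C:3](=O)[CH:1](C)C[C:7](=O)[OH:6]`. C1 is a carbon that carries a methyl group, the acetyl carbon C3, and a methylene group. That methylene group leads on to the carboxyl carbon C7, and C7 holds the hydroxyl oxygen O6.

The products are `C[CH:1]1C[C:7]1=O` and `C[C:3](=O)[OH:6]`. Reading one side against the other gives the bonds that change. C1-C3 breaks, and the acetyl group leaves C1. C7-O6 breaks, and the hydroxyl group leaves the carboxyl carbon. C3-O6 forms, which turns the acetyl group and the hydroxyl group into acetic acid. C1-C7 forms. C1 and C7 were already linked through the methylene carbon, so this new bond closes a ring of three carbons, with the carbonyl group still on C7.

The four reacting atoms C1, C3, O6 and C7 make up a ring of four atoms at the transition state. Three things are open. How high does the energy stand along the way? Where in the stretch of bond changes does the transition state lie? And do the four bonds change in a single stage or in several?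

Two conventions come before any number. For the energies, what follows is electronic energy at B3LYP-D3(BJ)/def2-SVP in the gas phase wherever nothing else is named, with each barrier counted from the minimum at the reactant end of the path. For the bonds, by bond order is meant the Wiberg bond order in the IAO basis.

The place to look now is the four-membered arrangement itself: the two contacts that are to become bonds, and the two bonds that are to go. How do the four stand partway up? In the calculation, 24% into the stretch of the path in which the bonds change, the electronic energy at B3LYP-D3(BJ)/def2-SVP in the gas phase stands at 56.7 kcal/mol above the minimum at the reactant end of the path; C1-C7 is 2.17 Å long (bond order 0.06), C3-O6 is 1.95 Å long (0.20), C1-C3 is 1.96 Å long (0.72), C7-O6 is 1.46 Å long (0.89).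

What to watch from here is the carbon-carbon contact that closes the small ring, set beside the two bonds that are given up. The next point to visit is the top of the profile. Where does it lie? The computed path says that the transition state lies at 60% of the stretch of the path in which the bonds change. There, 60% into the stretch of the path in which the bonds change, the electronic energy at B3LYP-D3(BJ)/def2-SVP in the gas phase stands at 95.1 kcal/mol above the minimum at the reactant end of the path; C1-C7 is 1.88 Å long (bond order 0.43), C3-O6 is 1.55 Å long (0.69), C1-C3 is 2.31 Å long (0.26), C7-O6 is 1.82 Å long (0.39).

How do the bond changes stand relative to one another at that point? Two comparisons are settled, and both concern the ring-closing bond: at the transition state, C1-C7 is less advanced than C1-C3, and at the transition state, C1-C7 is less advanced than C7-O6.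

What kind of transition state is this, measured on the bonds as a whole? Judged by how far the bond changes have come, the transition state is central.

Is there a pause anywhere on the way, a stretch in which some of the bonds rest while others move? Along the path the bonds change in one stage.

There remains the height of the climb for the step as a whole. The path's own level yields a barrier of 95.1 kcal/mol in electronic energy above the minimum at the reactant end of the path at B3LYP-D3(BJ)/def2-SVP in the gas phase. On the same geometries, the second functional returns a barrier of 97.7 kcal/mol in electronic energy above the minimum at the reactant end of the path at ωB97M-V/def2-TZVP//B3LYP-D3(BJ)/def2-SVP in the gas phase.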